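In `FC(F)(F)c1ccc[c:2](=[O:9])[nH:4]1.[OH2:7]>>FC(F)(F)c1ccc[c:2]([OH:9])[n:4]1.[OH2:7]`, H4-O7 and O9-H7 form, while H4-N4 and O7-H7 break. The water molecule takes H4 from N4 and hands its own H7 to O9. C2-O9 drops to a single bond.

What is changed between the two reactions? The second ring is `COC(=O)c1ccc[c:2](=[O:9])[nH:4]1`. It bears a methoxycarbonyl group where `[O:9]=[c:2]1cccc(C(F)(F)F)[nH:4]1` bears a trifluoromethyl group, and nothing else differs. The group stands on the ring carbon bonded to N4. That carbon makes and breaks no bond of its own in this step. The change therefore sits next to a reacting atom, N4, which loses H4.

Two questions are open. What does the change do to the barrier? And how do the four bonds stand at each transition state?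

The barrier comes first. For the energies from here on, unless something else is named, an energy here is an electronic energy at ωB97M-V/def2-TZVP on geometries from B3LYP-D3(BJ)/ma-def2-SVP (with p functions on hydrogen) in a conductor-like polarizable continuum model of water and a barrier is counted from the separated molecules; the geometries were optimised in that medium too. In the calculation, from the trifluoromethyl member to the methoxycarbonyl member the barrier in electronic energy above the separated molecules at ωB97M-V/def2-TZVP//B3LYP-D3(BJ)/ma-def2-SVP (with p functions on hydrogen) in a conductor-like polarizable continuum model of water goes up by 2.5 kcal/mol, from 8.4 kcal/mol to 10.9 kcal/mol.

Now the transition states. Bond orders are Wiberg bond orders in the IAO basis, at B3LYP-D3(BJ)/ma-def2-SVP (with p functions on hydrogen).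

Start at N4, the atom beside the group: how far has H4-N4 come? The share of its change in bond order that H4-N4 has made at the transition state of the methoxycarbonyl member, 51%, is smaller than that at the transition state of the trifluoromethyl member, 57%.

N4 is also bonded to C2, the carbon that bears O9. What about O9-H7, the bond that receives H7? The share of its change in bond order that O9-H7 has made at the transition state of the trifluoromethyl member, 38%, is smaller than that at the transition state of the methoxycarbonyl member, 52%.

And O7-H7, the bond that gives H7 up? The share of its change in bond order that O7-H7 has made at the transition state of the methoxycarbonyl member, 50%, is larger than that at the transition state of the trifluoromethyl member, 38%.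

As for H4-O7, the two members are about the same in the mean share of their change in bond order that the four forming and breaking bonds have made and the share of its change in bond order that H4-O7 has made, all at the transition state.

How do the bonds stand within each member? Taking the trifluoromethyl member by itself, H4-N4 is further along than O9-H7 at the transition state of the trifluoromethyl member, and H4-O7 is further along than O9-H7 at the transition state of the trifluoromethyl member. At the transition state of the trifluoromethyl member, O9-H7 and O7-H7 are about equally far along. At the transition state of the methoxycarbonyl member, H4-O7 and O9-H7 are about equally far along.

How evenly do the four bonds change? The synchronicity at the transition state of the trifluoromethyl member, 0.87, is smaller than that at the transition state of the methoxycarbonyl member, 0.99.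

Where on the path does the saddle point stand? The transition state is central in both members.

Where does the step end? Set side by side, the reaction energy in electronic energy between the separate, relaxed molecules of the two sides at ωB97M-V/def2-TZVP//B3LYP-D3(BJ)/ma-def2-SVP (with p functions on hydrogen) in a conductor-like polarizable continuum model of water for the trifluoromethyl member, -0.4 kcal/mol, is lower than that for the methoxycarbonyl member, 3.6 kcal/mol.

For a second look at the barriers, the barrier in electronic energy above the separated molecules at B3LYP-D3(BJ)/ma-def2-SVP (with p functions on hydrogen) in a conductor-like polarizable continuum model of water for the methoxycarbonyl member, 9.9 kcal/mol, is higher than that for the trifluoromethyl member, 7.2 kcal/mol.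

Which share of bond change goes with the barrier in this pair?

In this pair the lower barrier in electronic energy above the separated molecules at ωB97M-V/def2-TZVP//B3LYP-D3(BJ)/ma-def2-SVP (with p functions on hydrogen) in a conductor-like polarizable continuum model of water goes with the smaller share of its change in bond order that O9-H7 has made at the transition state.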